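Notes to self on the ring opening `C[C:5]1=[C-:8]C[C:6](C)=[NH+:4]1>>[H]/[N:4]=[C:6](\C)C[C:8]#[C:5]C`. Starting from what the drawing shows. The reactant `C[C:5]1=[C-:8]C[C:6](C)=[NH+:4]1` is a ring of five atoms. N4 carries a hydrogen and the formal positive charge. It is drawn with a double bond to C6 and a single bond to C5. C6 and C5 each bear a methyl group. C8 is the ring neighbour of C5, is drawn with a double bond to it, carries the formal negative charge and has no substituent outside the ring. The fifth ring atom is a methylene carbon that links C8 to C6. So the two formal charges sit on atoms that are both bonded to C5.

The product `[H]/[N:4]=[C:6](\C)C[C:8]#[C:5]C` is an open chain. N4 is still bonded to C6 and still has its hydrogen, and neither formal charge is drawn any more. The methylene group still joins C6 and C8. Only one bond disappears from the drawing: N4-C5 breaks. The C8-C5 link is drawn as a double bond in the ring and as a triple bond in the chain. The link between C6 and N4 is drawn double on both sides, so I give it no word of my own. All the reacting atoms belong to the ring of five atoms, and the transition state keeps that ring shape.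

Questions to carry along the path. How long is N4-C5 near the reactant end, and how much bond is left in it there? Where along the path does the transition state lie? How high is the barrier? Do the bond changes come in one go or in separate phases? What does N4-C5 look like near the product end?

Conventions before any number: the bond orders are of Wiberg's kind, in the IAO basis and the charges are IAO charges. Also, the level is B3LYP-D3(BJ)/def2-SVP in the gas phase and the energies are given in electronic energy, unless something else is named; a barrier is counted from the minimum at the reactant end of the path.

Begin at the reactant end and look at the ring bond between N4 and C5. The calculation gives that at 1% of the stretch of the path in which the bonds change the electronic energy at B3LYP-D3(BJ)/def2-SVP in the gas phase is 0.7 kcal/mol above the minimum at the reactant end of the path, with N4-C5 at 1.50 Å (bond order 0.93).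

Next thing to look for is the top of the profile. According to the calculation, the transition state lies at 30% of the stretch of the path in which the bonds change. Measured on the bonds themselves, judged by how far the bond changes have come, the transition state is central. For the scissile bond, N4-C5 is half changed at 34% of the stretch of the path in which the bonds change.

Now the height. The path's own level yields a barrier of 4.9 kcal/mol in electronic energy above the minimum at the reactant end of the path at B3LYP-D3(BJ)/def2-SVP in the gas phase. The single-point check on the same geometries yields a barrier of 4.4 kcal/mol in electronic energy above the minimum at the reactant end of the path at ωB97M-V/def2-TZVP//B3LYP-D3(BJ)/def2-SVP in the gas phase.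

On the question of phases, along the path the bonds change in one stage.

Finally, move on past the top toward the open chain and look again at the distance between N4 and C5 and at what remains of the bond. The calculation gives that at 77% of the stretch of the path in which the bonds change the electronic energy at B3LYP-D3(BJ)/def2-SVP in the gas phase is -4.8 kcal/mol above the minimum at the reactant end of the path, with N4-C5 at 2.23 Å (bond order 0.13).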